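The bonds to be made and broken are read off this drawing: `C1CO[B:9]([CH2:7][CH:3]=[CH2:6])O1.CCC[CH:4]=[O:1]>>CCC[C@@H:4]([CH2:6][CH:3]=[CH2:7])[O:1][B:9]1OCCO1`. The step drawn here, read from left to right, is an allylboration of an aldehyde. C6-C4 and B9-O1 are the new bonds on the product side, and C7-B9 breaks. On the left stand two molecules. One is a cyclic boronic ester: B9 sits in a five-membered ring with two oxygens and two carbons, and it carries an allyl group through C7. In that group C7 is the methylene end on boron, C3 is the middle carbon, and C6 is the other methylene end, joined to C3 by a double bond. The other molecule is butanal, whose carbonyl carbon C4 bears a propyl chain and is double-bonded to O1. On the right stands one molecule, a borate ester. C3-C7 rises to a double bond, with C7 as its methylene end, and C6-C3 drops to a single bond. The allyl group is now tied to C4 through C6, the end that held no boron. O1-C4 drops to a single bond, and O1 bridges C4 and B9. C4 is a stereocentre in the product, drawn with one configuration. Both reaction energies are differences between the separate, relaxed molecules of the two sides, product side less reactant side; everything here is at B3LYP-D3(BJ)/def2-SVP in the gas phase, the geometries and harmonic frequencies too; throughout this class two molecules become one; each species counts as an ideal gas at 1 atm, 298.15 K. In electronic energy the reaction energy is -43.5 kcal/mol, in free energy -24.9 kcal/mol: this step's correction comes to +18.6 kcal/mol. The entropy term alone comes to +15.0 kcal/mol: the product is one molecule where two moved and turned freely, and that motion is now vibration; zero-point energy and thermal enthalpy make up the other +3.6 kcal/mol of the correction. For the 22,021 computed steps of whatever class in which two molecules become one, the largest with 28 non-hydrogen atoms, the correction has a median of +18.1 kcal/mol, and four in five lie between +16.1 kcal/mol and +19.7 kcal/mol; for a step whose class is not counted, that gives: electronic reaction energy plus 18.1 kcal/mol, margin 2.0 kcal/mol. That count is mostly of cycloadditions, though, and a whole class of any kind can lie outside its margin, often at about 15 kcal/mol. +16.9 kcal/mol is the median correction of 98 counted steps of this one class; four in five of them lie from +15.9 kcal/mol to +18.5 kcal/mol; this step lies over that range. With the class known, add 16.9 kcal/mol to a further step's electronic reaction energy to get the one in free energy, with a margin of 1.6 kcal/mol, that range's farthest reach from its median; such a margin covers the correction alone and says nothing of how accurate either reaction energy is. Worked on this step, the rule by the count of molecules gives -25.4 kcal/mol; computed: -24.9 kcal/mol; 0.5 kcal/mol apart, inside the count's margin of 2.0 kcal/mol. The class's rule, worked likewise: -43.5 kcal/mol plus 16.9 kcal/mol gives -26.6 kcal/mol, 1.7 kcal/mol from the computed -24.9 kcal/mol, outside the class's margin of 1.6 kcal/mol; of the two the rule by the count of molecules lands nearer.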